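The forecaster thought first of the sulfur atom. What is on the page? The drawing is `C1CC[S:4]C1.C[C:6](=[O:2])[O:3][OH:1]>>C1CC[S:4](=[O:1])C1.C[C:6]([OH:2])=[O:3]`. As drawn, from left to right, this step is an oxidation of a sulfide or thiophene at sulfur by a peracid. Partner A is `C1CC[S:4]C1`, which bears S4, and partner B is `C[C:6](=[O:2])[O:3][OH:1]`, which bears O1, O2, O3, H1 and C6.

Before any opinion, what does the drawing itself settle? The ring of partner A has five atoms, S4 and four carbons. In partner B, C6 bears a methyl group, a double bond to O2 and a single bond to O3. O3 is joined to O1, and O1 carries H1. Comparing the two sides of the drawing, S4-O1 forms and H1-O2 forms, while O1-H1 and O1-O3 break. C6-O2 drops to a single bond and O3-C6 rises to a double bond. None of that says how high the climb is or what the saddle point looks like.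

The forecaster reasoned that the sulfur was a soft nucleophile with no conjugation to draw off its lone pairs, and that it would attack O1 readily. The gas phase should offer the polar transition state no support from a solvent. The forecaster thought that only partial charge separation would develop there, and that the barrier should still be crossed readily. The forecaster argued that the large sulfur atom would keep S4-O1 long at the saddle point, clearly longer than in the product. H1 was expected to stay on O1 there, with that bond stretched only slightly. The forecaster concluded that the transition state should lie early, since the new bond would be far from formed, the proton would have hardly moved and O1-O3 would be stretched but unbroken.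

Each of those sentences is a claim, and a claim wants a number. How high is the climb? Unless something else is named, an energy here is an electronic energy at ωB97M-V/def2-TZVP on geometries from B3LYP-D3(BJ)/def2-SVP in the gas phase, and a barrier is counted from the separated molecules. A careful reader asks more than one method for that height. On the geometries optimised at B3LYP-D3(BJ)/def2-SVP, the saddle point's and those of the minima on both sides, the barrier in electronic energy above the separated molecules in the gas phase comes to 2.8 kcal/mol at B3LYP-D3(BJ)/def2-SVP, 7.8 kcal/mol at PBE0-D3(BJ)/def2-TZVP, 13.6 kcal/mol at ωB97X-D/def2-SVP, 14.3 kcal/mol at ωB97X-D/def2-TZVP and 14.4 kcal/mol at ωB97M-V/def2-TZVP. The blind forecast of 13.0 kcal/mol for the barrier in electronic energy above the separated molecules at ωB97M-V/def2-TZVP//B3LYP-D3(BJ)/def2-SVP in the gas phase lies 1.4 kcal/mol under the calculated value and counts as a hit.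

What lies on the far side of that barrier? The balance of the step stands at a reaction energy in electronic energy between the separate, relaxed molecules of the two sides at ωB97M-V/def2-TZVP//B3LYP-D3(BJ)/def2-SVP in the gas phase that comes to -43.5 kcal/mol. Which pair of frontier orbitals faces the narrower gap? The gap from the HOMO of partner A to the LUMO of partner B at B3LYP-D3(BJ)/def2-SVP, 5.3 eV, is smaller than the gap from the HOMO of partner B to the LUMO of partner A at B3LYP-D3(BJ)/def2-SVP, 9.0 eV.

Is the point at the top a true saddle? The structure there has a single imaginary frequency of 307i cm-1. What moves along that mode? S4-O1 makes up 50% of the stretching of the four forming and breaking bonds in the imaginary mode, and O1-O3 makes up 45% of the stretching of the four forming and breaking bonds in the imaginary mode. Of the remainder, H1-O2 makes up 4% of the stretching of the four forming and breaking bonds in the imaginary mode, and O1-H1 makes up 0% of the stretching of the four forming and breaking bonds in the imaginary mode.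

How long is the new bond at that point? The optimised structure has S4-O1 measuring 2.16 Å at the transition state, set against S4-O1 measuring 1.53 Å at the product end of the path. The blind forecast of 2.10 Å for S4-O1 at the transition state is 0.06 Å shorter than the calculated value and counts as a hit.

The proton's old bond needs the same check. The path has O1-H1 measuring 1.00 Å at the reactant end of the path and O1-H1 measuring 1.00 Å at the transition state. The forecast of 1.02 Å for O1-H1 is 0.02 Å longer than the calculated value and counts as a hit.

Lengths alone leave open how far each change has gone, and that question needs a common measure. The bond orders are of Wiberg's kind, in the IAO basis and the charges are IAO charges, at B3LYP-D3(BJ)/def2-SVP. On that measure, S4-O1 stands at 36% of its change in bond order at the transition state, and O1-O3 stands at 48% of its change in bond order. For the proton's two bonds, H1-O2 stands at 20% of its change in bond order, and O1-H1 stands at 4% of its change in bond order. The four forming and breaking bonds have made 27% of their change in bond order on average. The blind forecast that the transition state would be early holds: the saddle point is early.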